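We start with what sits on the reacting atoms in `CC[C:2]([CH:7]=[CH2:4])=[CH2:5].C[C:9]#[C:1]C#N>>CC[C:2]1=[CH:7][CH2:4][C:1](C#N)=[C:9](C)[CH2:5]1`. C1 bears the cyano group and C9 bears a methyl group. On the other partner, C2 bears the ethyl group and stands next to C5, C7 carries one hydrogen, and C4 and C5 are methylene ends.

The step drawn here, read from left to right, is a Diels-Alder reaction with an alkyne as the dienophile.

C4-C1 and C5-C9 are the two new bonds, and a six-membered ring closes. C4-C7 and C2-C5 each drop to a single bond, C7-C2 rises to a double bond, and C1-C9 stands in the ring as a double bond.

How hard and how rewarding should this be? One would expect an alkyne to be a less reactive dienophile than the corresponding alkene, and the forecaster reasoned that a single cyano group gives moderate activation. The barrier should therefore lie a bit above that of a comparable alkene reaction. The forecaster reasoned that converting two pi bonds into two sigma bonds would make the step strongly exothermic, and it reasoned that starting from an alkyne would release more energy than starting from an alkene.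

Now we need a convention for the board: unless the sentence names something else, read every energy as electronic energy at ωB97M-V/def2-TZVP on geometries from B3LYP-D3(BJ)/def2-SVP in the gas phase and every barrier as measured from the separated molecules. The calculation gives a 22.4 kcal/mol barrier at ωB97M-V/def2-TZVP//B3LYP-D3(BJ)/def2-SVP in the gas phase, in electronic energy, above the separated molecules. The blind forecast of 21.0 kcal/mol for the barrier in electronic energy above the separated molecules at ωB97M-V/def2-TZVP//B3LYP-D3(BJ)/def2-SVP in the gas phase turned out 1.4 kcal/mol too low, which counts as a hit.

We now go through the other kinds of energy for this same saddle point. Beside the bare value we write a 23.6 kcal/mol barrier at ωB97M-V/def2-TZVP//B3LYP-D3(BJ)/def2-SVP in the gas phase, in electronic energy with zero-point energy, above the separated molecules. The next entry is a 23.0 kcal/mol barrier at ωB97M-V/def2-TZVP//B3LYP-D3(BJ)/def2-SVP in the gas phase, in enthalpy, above the separated molecules. Then the board gets a 35.1 kcal/mol barrier at ωB97M-V/def2-TZVP//B3LYP-D3(BJ)/def2-SVP in the gas phase, in free energy (harmonic, 1 atm), above the separated molecules.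

The treatment of low modes after Grimme gives each vibration an entropy between that of a harmonic oscillator and that of a free rotor, the softer the vibration the closer to the rotor, while zero-point energy and enthalpy stay harmonic. With that treatment we write a 35.8 kcal/mol barrier at ωB97M-V/def2-TZVP//B3LYP-D3(BJ)/def2-SVP in the gas phase, in free energy (low modes after Grimme, 1 atm), above the separated molecules. The standard state comes next, and here we note a 33.2 kcal/mol barrier at ωB97M-V/def2-TZVP//B3LYP-D3(BJ)/def2-SVP in the gas phase, in free energy (harmonic, 1 M), above the separated molecules. Its partner entry is a 33.9 kcal/mol barrier at ωB97M-V/def2-TZVP//B3LYP-D3(BJ)/def2-SVP in the gas phase, in free energy (low modes after Grimme, 1 M), above the separated molecules.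

So far every count has started from the separated molecules. The two partners also form a complex, and that gives us a second place to start. Counting from there, we write a 23.9 kcal/mol barrier at ωB97M-V/def2-TZVP//B3LYP-D3(BJ)/def2-SVP in the gas phase, in electronic energy, above the complex of the two partners. The free-energy entry from that zero is a 26.9 kcal/mol barrier at ωB97M-V/def2-TZVP//B3LYP-D3(BJ)/def2-SVP in the gas phase, in free energy (low modes after Grimme, 1 M), above the complex of the two partners.

Where does the step lead? The calculation ends on a -65.5 kcal/mol reaction energy at ωB97M-V/def2-TZVP//B3LYP-D3(BJ)/def2-SVP in the gas phase, in electronic energy, between the separate, relaxed molecules of the two sides. The blind forecast of -52.0 kcal/mol for the reaction energy in electronic energy between the separate, relaxed molecules of the two sides at ωB97M-V/def2-TZVP//B3LYP-D3(BJ)/def2-SVP in the gas phase turned out 13.5 kcal/mol too high. The path itself has a -63.6 kcal/mol reaction energy at ωB97M-V/def2-TZVP//B3LYP-D3(BJ)/def2-SVP in the gas phase, in electronic energy, between the minima at the two ends of the path. We also write down a -62.0 kcal/mol reaction energy at B3LYP-D3(BJ)/def2-SVP in the gas phase, in electronic energy, between the minima at the two ends of the path.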